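Look at the two molecules on the left of `C[CH:3]=[N+:9]=[N-:1].COC(OC)[C:8](C)=[CH2:7]>>COC(OC)[C@@:8]1(C)[N:1]=[N:9][C@H:3](C)[CH2:7]1`. The diazo compound has a chain of three heavy atoms at its reacting end: C3, N9 and N1. C3 carries a methyl group and one hydrogen, N9 in the middle bears the formal positive charge, and N1 at the terminus bears the formal negative charge. The alkene has a methylene end, C7, doubly bonded to C8. C8 carries a methyl group and a neighbouring carbon that holds two methoxy groups and one hydrogen, so every substituent of the alkene sits on C8 and C7 carries hydrogens alone.

As drawn, from left to right, this step is a 1,3-dipolar cycloaddition of a diazo compound to an alkene.

The right-hand side shows what has to happen. C3-C7 forms, and N1-C8 forms. C3-N9 drops to a single bond, and C7-C8 drops to a single bond. The drawn product holds a ring of five atoms with a nitrogen-nitrogen double bond in it. C8 is joined there to N1, C7, its methyl group and the carbon with the two methoxy groups. C3 is joined to N9, C7, its methyl group and one hydrogen.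

Two conventions stand behind what comes next. The level is B3LYP-D3(BJ)/def2-SVP in the gas phase, the energies are given in electronic energy and a barrier is counted from the complex of the two partners, unless something else is named. In the same way, by bond order is meant the Wiberg bond order in the IAO basis.

Where along the path does the transition state lie? 35% of the stretch of the path in which the bonds change lies before the transition state. The atoms to watch at that spot are C3 and C7 on one side of the forming ring, N1 and C8 on the other. 35% into the stretch of the path in which the bonds change, the electronic energy at B3LYP-D3(BJ)/def2-SVP in the gas phase stands at 15.4 kcal/mol above the complex of the two partners; C3-C7 is 2.24 Å long (bond order 0.34), N1-C8 is 2.34 Å long (0.25).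

How high is that point as a barrier? The step has a barrier of 15.4 kcal/mol in electronic energy above the complex of the two partners at B3LYP-D3(BJ)/def2-SVP in the gas phase. Beside it stands a barrier of 17.1 kcal/mol in electronic energy above the complex of the two partners at ωB97M-V/def2-TZVP//B3LYP-D3(BJ)/def2-SVP in the gas phase.

How far have the bond changes come at the transition state? Judged by how far the bond changes have come at the transition state, 30% on average (under 40% early, over 60% late), the transition state is early; the per cent of the stretch says where it lies on the way, which is another measure. Along the path the bonds change in one stage.

Now back to C3-C7 and N1-C8, at the next point worth reading. 98% into the stretch of the path in which the bonds change, the electronic energy at B3LYP-D3(BJ)/def2-SVP in the gas phase stands at 23.4 kcal/mol below the complex of the two partners; C3-C7 is 1.57 Å long (bond order 0.97), N1-C8 is 1.68 Å long (0.85).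

At 98% of that stretch the path is not yet at its end: the energy there lies 7.1 kcal/mol above the minimum at the product end of the path. The calculation finds a -30.5 kcal/mol reaction energy in electronic energy between the minima at the two ends of the path at B3LYP-D3(BJ)/def2-SVP in the gas phase. On the same geometries the more reliable ωB97M-V/def2-TZVP gives this step a reaction energy of -38.3 kcal/mol.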